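The bonds to be made and broken in `CC(C)(C)[S@@:4](=[O:9])[S:5][CH2:8]C1CC1>>CC(C)(C)[S:4][OH:9].C1CC1[CH:8]=[S:5]` are these: H8-O9 forms, H8-C8 breaks and S5-S4 breaks. The step drawn here, read from left to right, is a syn elimination of a thiosulfinate over five centres, giving a thiocarbonyl compound and a sulfenic acid. The thiosulfinate `CC(C)(C)[S@@:4](=[O:9])[S:5][CH2:8]C1CC1` is drawn with a defined configuration at S4. That sulfur carries three partners: a tert-butyl group, O9 by a double bond, and S5 by a single bond. S5 is divalent, bound to S4 and to C8. C8 is a methylene carbon and bears H8, a second hydrogen and a cyclopropyl group, a three-membered carbocycle attached through one ring carbon. H8 passes from C8 to O9, the terminal oxygen of the reactant. S4-O9 drops to a single bond, and the product `CC(C)(C)[S:4][OH:9]` is the sulfenic acid, in which S4 carries the tert-butyl group and the hydroxyl oxygen O9. C8-S5 rises to a double bond in `[S:5]=[CH:8]C1CC1`, the thiocarbonyl compound, where C8 bears one hydrogen and the cyclopropyl group and S5 is terminal. At the saddle point the reacting atoms form a ring of five atoms: H8, O9, S4, S5 and C8. All barriers rest on electronic energies from B3LYP-D3(BJ)/def2-SVP; the geometries are those optimised in the gas phase, and a solvent model enters by single-point energies on them; every barrier is taken from the reactant at its lowest located minimum. For this step the calculation gives a barrier of 19.2 kcal/mol in a conductor-like polarizable continuum model of acetonitrile and of 18.5 kcal/mol in the SMD (solvation model based on density) continuum model of acetonitrile: the change of model shifts the barrier by -0.7 kcal/mol. Among the steps counted for the class, 89 in all, the median shift of the barrier is -0.5 kcal/mol; eight of ten lie between -0.7 kcal/mol and -0.3 kcal/mol; this step is one of the counted; it lies at the lower edge of that span. Turning to a further step of this class, the barrier in the SMD model of acetonitrile is estimated as the one in the conductor-like model of acetonitrile less 0.5 kcal/mol, in most cases within 0.2 kcal/mol (so far does the span reach from its median); the margin is on the shift alone, not on how true either model is. With this step's own numbers the rule reads 19.2 kcal/mol less 0.5 kcal/mol, or 18.7 kcal/mol, while the SMD model of acetonitrile gives 18.5 kcal/mol, a distance of 0.2 kcal/mol, inside the margin; the barrier in the conductor-like model of acetonitrile, left as it is, lies 0.7 kcal/mol from the value computed in the SMD model of acetonitrile.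

How often such an estimate holds was counted on some computed cases of the class; for further cases it may hold less often.

The def2-SVP basis is too small for the bonds of oxidised sulfur. On the same geometries the more reliable ωB97M-V/def2-TZVP puts this step's gas-phase barrier 9.8 kcal/mol higher than B3LYP-D3(BJ)/def2-SVP does.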